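Bonds to make, reading `CO[C:9]1=[CH:7][CH:2]=[CH:8]C1.C[N:3]=[O:1]>>CO[C@:9]12C[C@H:8]([CH:2]=[CH:7]1)[N:3](C)[O:1]2` from left to right: C8-N3 and C9-O1. As drawn, from left to right, this step is a hetero-Diels-Alder reaction of a diene with a heterodienophile.

Left-hand molecule: a cyclopentadiene with five ring atoms, namely C9, C7, C2, C8 and an unlabelled methylene carbon linking C8 back to C9. The double bonds sit between C9 and C7 and between C2 and C8. C9 carries a methoxy group, while C7, C2 and C8 carry one hydrogen each. Right-hand molecule: nitrosomethane, with a methyl group on N3 and a double bond from N3 to the terminal oxygen O1.

Bookkeeping, so I don't lose track: two bonds form and none breaks outright. Everything else is a change of bond order. C8-N3 ties the nitrogen to the ring end that bears a hydrogen, and C9-O1 ties the oxygen to the ring end that bears the methoxy group. C7-C9 drops to a single bond, C8-C2 drops to a single bond and N3-O1 drops to a single bond. C2-C7 rises to a double bond.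

The product is bicyclic: a new six-membered ring runs through C9, C7, C2, C8, N3 and O1, and the methylene carbon now spans it as a one-carbon bridge between C8 and C9. C9 bears two oxygens, its methoxy oxygen and O1, and N3 bears its methyl group, C8 and O1. C8 and C9 are both stereocentres as drawn. At the saddle point the reacting atoms form a ring of six atoms, and the transition state is exo.

The geometries come from B3LYP-D3(BJ)/def2-SVP; the barriers, electronic energies in the gas phase, count from the separated molecules. This step's barrier reads 10.3 kcal/mol at B3LYP-D3(BJ)/def2-SVP and 18.4 kcal/mol at ωB97M-V/def2-TZVP, a move by +8.1 kcal/mol. For that change the class's median is +5.2 kcal/mol over 638 steps computed alike; eight of ten lie between +1.3 kcal/mol and +9.4 kcal/mol; this step lies inside that span. For a next step of this class computed alike: add the class's median to the barrier at B3LYP-D3(BJ)/def2-SVP and allow for 4.2 kcal/mol: so near the sum came to the barrier at ωB97M-V/def2-TZVP in eight of ten or more of these steps. On this step itself 10.3 kcal/mol with the median added gives 15.5 kcal/mol, 2.9 kcal/mol from the 18.4 kcal/mol at ωB97M-V/def2-TZVP: within that allowance.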